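Start with the reactant end of the path, the intact ring, and read the drawing with me: `c1ccc([C:8]2=[N:5][C@@H:9](c3ncco3)[CH2:4]2)cc1>>c1ccc([C:8](/[N:5]=[CH:9]/c2ncco2)=[CH2:4])cc1`. On the left you see a four-membered ring that holds one nitrogen. Walk round it: C8, N5, C9, C4, and back to C8. C8 carries the phenyl ring and stands doubly bonded to N5. C9 carries one hydrogen and the oxazole ring, which makes it a stereocentre. C4 is the methylene group between C9 and C8.

Now go to the right-hand side. The ring has gone, and you have an open chain. C4 stands as a terminal methylene group on C8, C8 still holds the phenyl ring, and N5 links C8 to C9, which still holds its hydrogen and the oxazole ring. C9 is a stereocentre no more. Count the hydrogens on C4 and on C9 on both sides and you find the same numbers, so no hydrogen moves.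

Compare the two sides bond by bond. C4-C9 breaks. C4-C8 rises to a double bond. N5-C9 rises to a double bond. C8-N5 drops to a single bond. Notice that all four of these bonds belong to the ring itself, and that the phenyl ring and the oxazole ring stand outside it. As drawn, from left to right, this step is a four-electron ring opening of a 1-azetine.

You will want the ground rules for the numbers now. Barriers are counted from the minimum at the reactant end of the path; unless something else is named they are given in electronic energy, in the gas phase, at B3LYP-D3(BJ)/def2-SVP. By bond order is meant the Wiberg bond order in the IAO basis, by charge the IAO charge.

Where does the transition state lie? The transition state comes at 40% of the stretch of the path in which the bonds change, and judged by how far the bond changes have come, the transition state is central.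

At that saddle point, look at C4-C9. How far has it stretched? At 40% of the stretch of the path in which the bonds change the electronic energy at B3LYP-D3(BJ)/def2-SVP in the gas phase is 29.2 kcal/mol above the minimum at the reactant end of the path, with C4-C9 at 2.11 Å (bond order 0.55).

And the height of the climb for the step? The step carries a barrier in electronic energy above the minimum at the reactant end of the path at B3LYP-D3(BJ)/def2-SVP in the gas phase that comes to 29.2 kcal/mol. Right beside it stands a barrier in electronic energy above the minimum at the reactant end of the path at ωB97M-V/def2-TZVP//B3LYP-D3(BJ)/def2-SVP in the gas phase that comes to 34.1 kcal/mol.

How many stages does the path pass through? Along the path the bonds change in one stage.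

And where is C4-C9 midway in its change? C4-C9 is half changed at 42% of the stretch of the path in which the bonds change.

Stay with C4-C9 past the saddle point. How much of that bond is left? At 75% of the stretch of the path in which the bonds change the electronic energy at B3LYP-D3(BJ)/def2-SVP in the gas phase is 17.1 kcal/mol above the minimum at the reactant end of the path, with C4-C9 at 2.41 Å (bond order 0.16).

At 75% of that stretch the path is not yet at its end: the energy there lies 22.9 kcal/mol above the minimum at the product end of the path. The step as a whole comes out at a reaction energy of -5.8 kcal/mol in electronic energy between the minima at the two ends of the path at B3LYP-D3(BJ)/def2-SVP in the gas phase.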